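Question: which bonds change in the step `COC(=O)c1cc[n:7][c:2]([N:8]=[N+:6]=[N-:1])c1>>COC(=O)c1cc[n:7]2[c:2](c1)[n:8][n:6][n:1]2`, and how does this step stand within its class?

The step drawn here, read from left to right, is an azide-tetrazole ring closure.

Answer: the reacting atoms lie at one edge of a pyridine ring. C2 is a ring carbon that carries the azido group through N8, and its ring neighbour N7 is the ring nitrogen, which bears no substituent. On the other side of C2 stands a ring carbon with one hydrogen, and the next ring carbon bears the methyl ester group. The azido group is an unbranched chain of three nitrogens, N8, N6 and N1, drawn with a positive formal charge on N6 and a negative formal charge on N1, the free end of the chain. The reactant is one molecule, and the product is one molecule with two fused rings and no formal charges. The one new bond is N7-N1, between the ring nitrogen and the free end of the chain. The drawing shows no link between two atoms broken. N7 now has three neighbours: C2, N1 and a ring carbon. C2-N8 gains double-bond character. The new ring is five-membered, holds one carbon and four nitrogens, and shares an edge with the six-membered ring.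

Both levels are run on one set of geometries, from B3LYP-D3(BJ)/def2-SVP; each reaction energy is taken between the reactant and the product, each at its lowest located minimum; electronic energies in the gas phase are used throughout. This step's reaction energy is 0.6 kcal/mol at B3LYP-D3(BJ)/def2-SVP and -4.9 kcal/mol at ωB97M-V/def2-TZVP: the reaction energy shifts by -5.5 kcal/mol; so the reaction energy changes sign with the level. Among the 401 steps counted for this class, the median shift is -5.7 kcal/mol, with eight of ten between -6.2 kcal/mol and -5.1 kcal/mol; this step is among those counted and lies inside that span. Given a further step of the class, the estimate of the reaction energy at ωB97M-V/def2-TZVP is the value at B3LYP-D3(BJ)/def2-SVP less 5.7 kcal/mol, with a margin of 0.6 kcal/mol, as far as that span reaches from the median; the margin tells how well the one level can stand in for the other in this class, not how accurate either is. For this step the rule yields 0.6 kcal/mol less 5.7 kcal/mol, that is -5.1 kcal/mol; the calculation at ωB97M-V/def2-TZVP has -4.9 kcal/mol; 0.2 kcal/mol apart, inside the margin.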